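`C[Si](C)(C)/[CH:2]=[CH:8]/[CH2:3][O:6][C:9](C(F)(F)F)=[NH:1]`

A trimethylsilyl group sits on C2 and a trifluoromethyl group on C9 in the reaction as drawn, `C[Si](C)(C)/[CH:2]=[CH:8]/[CH2:3][O:6][C:9](C(F)(F)F)=[NH:1]>>C[Si](C)(C)[C@@H:2]([CH:8]=[CH2:3])[NH:1][C:9](C(F)(F)F)=[O:6]`. As drawn, from left to right, this step is a [3,3]-sigmatropic rearrangement of an allylic imidate to an amide (the Overman type).

What is the starting molecule? It is one open chain with no ring and no formal charge. C2 bears the silyl group and one hydrogen, and a double bond joins it to C8. C8 bears one hydrogen and is bonded to C3, a methylene carbon. C3 is bonded to O6, and O6 to C9. C9 carries the trifluoromethyl group and a double bond to N1, which bears one hydrogen. The double bond C8-C2 is drawn trans.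

Which atoms react? Six atoms make up the reacting chain, in the order N1, C9, O6, C3, C8, C2, with N1 and C2 as its two ends. The silyl group stays on C2 and the trifluoromethyl group stays on C9. At the saddle point these six atoms form a ring, a chair.

Which bonds change? N1-C2 forms and O6-C3 breaks. C9-O6 rises to a double bond, and N1-C9 drops to a single bond. C3-C8 rises to a double bond, and C8-C2 drops to a single bond.

What is new in the product, `[CH2:3]=[CH:8][C@@H:2]([NH:1][C:9](=[O:6])C(F)(F)F)[Si](C)(C)C`? C2 now bears N1 beside the silyl group and its hydrogen, and C8 and C3 form a vinyl group on C2. C2 is a stereocentre as drawn. O6 is now the carbonyl oxygen of an amide on C9, and N1 keeps one hydrogen.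

Both barriers are electronic energies in the gas phase, counted from the reactant at its lowest located minimum, on geometries from B3LYP-D3(BJ)/def2-SVP. 38.6 kcal/mol at M06-2X/def2-TZVP, 36.0 kcal/mol at ωB97M-V/def2-TZVP: this step's barrier moves by -2.6 kcal/mol between the two. Over 85 steps of the class, computed alike, that change has a median of -2.1 kcal/mol; its middle eight tenths run from -3.0 kcal/mol to -1.4 kcal/mol: this step lies inside that span. In eight of ten or more of these steps the class's median, added to the barrier at M06-2X/def2-TZVP, gave the barrier at ωB97M-V/def2-TZVP to within 0.9 kcal/mol: on a next step of the class computed alike allow for that much. For this step the sum is 36.5 kcal/mol and the barrier at ωB97M-V/def2-TZVP 36.0 kcal/mol: 0.5 kcal/mol apart, within the allowance.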